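`CC[S:2]C.N#Cc1ccc([C:1](=[O:3])[O:5][OH:8])cc1`

The sulfur atom S2 of `CCSC` carries an ethyl group and a methyl group, and nothing else is attached to it. In `N#Cc1ccc([C:1](=[O:3])[O:5][OH:8])cc1` the carbon C1 is bonded to a benzene ring, whose para position holds a cyano group; C1 also bears the doubly bonded oxygen O3 and the singly bonded oxygen O5. O5 is linked to a second oxygen, O8, and O8 carries the hydrogen H8, so the molecule ends in a peroxy acid group with an oxygen-oxygen single bond next to the carbonyl carbon. The reaction as drawn is `CC[S:2]C.N#Cc1ccc([C:1](=[O:3])[O:5][OH:8])cc1>>CC[S@@:2](C)=[O:8].N#Cc1ccc([C:1]([OH:3])=[O:5])cc1`. Reading across the arrow, S2 now carries O8 beside its ethyl and methyl groups, and the sulfide has become a sulfoxide, drawn with a defined configuration at sulfur. The S2-O8 bond forms. O8 parts from both of the atoms it holds on the left: the O8-O5 bond breaks and the O8-H8 bond breaks. O8 is thus the atom handed over, and it reaches sulfur bare of hydrogen. In the carboxylic acid the former H8 is bonded to O3, so the H8-O3 bond forms. The carbonyl oxygen O3 of the peroxy acid is therefore the hydroxyl oxygen of the product, and O5, the inner peroxy oxygen on the left, is the carbonyl oxygen on the right. C1-O3 drops to a single bond and O5-C1 rises to a double bond. The two oxygens on C1 thus exchange their roles, while the ring, the cyano group and the ethyl and methyl groups pass through unchanged as drawn. Two bonds form and two break in the same step. How high does the calculation place this step? Energies are electronic, at B3LYP-D3(BJ)/def2-SVP; the barrier is counted from the complex of the two partners; each number in a solvent rests on single points at the gas-phase geometries and is set against the gas phase; 0.5 kcal/mol or less counts as about the same. For this oxygen transfer the calculation gives a barrier of 12.4 kcal/mol in the gas phase. In acetonitrile the conductor-like model lowers the barrier by 2.8 kcal/mol and SMD lowers it by 2.0 kcal/mol. In toluene the conductor-like model lowers the barrier by 1.5 kcal/mol and SMD lowers it by 1.2 kcal/mol. Of the two solvents in the conductor-like model, acetonitrile gives the lower barrier, by 1.3 kcal/mol. The charges are IAO charges. The named atoms are, as drawn, the sulfide sulfur S2, the carbonyl carbon C1, the carbonyl oxygen O3, the peroxy oxygens O5 and O8 and the peroxy hydrogen H8: S2-O8 and H8-O3 form, O8-H8 and O8-O5 break, O5-C1 rises to a double bond and C1-O3 drops to a single bond. Signs aside, the named atoms bear 0.55 e more charge at the transition state than at the reactant end of the path. In every 100 steps computed alike whose named atoms bear over 0.10 e more charge, signs aside, at the transition state, acetonitrile in the conductor-like model lowers the barrier in 62, raises it in 17 and leaves it about the same in 21: this step belongs to the 62 with the lower barrier; in SMD acetonitrile lowers this step's barrier.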